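The bonds to be made in `[CH2:2]=[S+:6][O-:8].C[C:1]#[C:3]c1c(F)c(F)c(F)c(F)c1F>>C[C:1]1=[C:3](c2c(F)c(F)c(F)c(F)c2F)[CH2:2][S:6][O:8]1` are C2-C3 and O8-C1. As drawn, from left to right, this step is a 1,3-dipolar cycloaddition of a sulfine (a thiocarbonyl oxide) to an alkyne. The left side holds two separate molecules. In the sulfine, a chain of three heavy atoms, the methylene carbon C2 is doubly bonded to S6, and S6 is singly bonded to O8. S6 bears a formal positive charge and O8 a formal negative charge. C2 carries two hydrogens. The alkyne has its triple bond between C1 and C3. C1 bears a methyl group and C3 a pentafluorophenyl group, whose six-membered ring has fluorine on five carbons and is attached to C3 through the sixth. The right side holds one neutral molecule, with a five-membered ring made up of C1, C3, C2, S6 and O8. The new bond C2-C3 joins the methylene end of the sulfine to the alkyne carbon that bears the pentafluorophenyl group. The new bond O8-C1 joins the oxygen end to the alkyne carbon that bears the methyl group. C2-S6 drops to a single bond. C3-C1, a triple bond on the left, is a double bond on the right, and it stands inside the ring. The formal charges on S6 and O8 are absent on the right side. For both reaction energies the reactant side's energy is taken off the product side's: a difference between the separate, relaxed molecules of the two sides; the class is one in which two molecules become one; energies, geometries and harmonic frequencies alike come from B3LYP-D3(BJ)/def2-SVP, gas phase. The electronic reaction energy of this step, -65.0 kcal/mol, becomes -60.4 kcal/mol with zero-point energy: the correction amounts to +4.6 kcal/mol. Zero-point energy is what vibrations hold even at absolute zero; one molecule made from two has more vibrations than the two had together. Taking every class together, over 22,029 computed steps in which two molecules become one, none larger than 28 non-hydrogen atoms, the median correction is +4.5 kcal/mol, four in five from +3.4 kcal/mol to +5.6 kcal/mol; where no class is known, add 4.5 kcal/mol to the electronic reaction energy and keep a margin of 1.1 kcal/mol. That margin comes from the classes counted, most of them cycloadditions, and holds less often outside them. For the 679 steps counted in this class alone the correction has a median of +4.3 kcal/mol and spans +3.8 kcal/mol to +4.8 kcal/mol in four cases of five; the step told here stands inside that range. The class's rule gives a further step's reaction energy with zero-point energy as its electronic reaction energy plus 4.3 kcal/mol, give or take 0.5 kcal/mol (how far that range reaches from its median); such a margin covers the correction alone and says nothing of how accurate either reaction energy is. This step by the coarser rule: -60.5 kcal/mol, against -60.4 kcal/mol from the calculation, a gap of 0.1 kcal/mol, inside that rule's margin of 1.1 kcal/mol. The class's rule on this step: -65.0 kcal/mol plus 4.3 kcal/mol gives -60.7 kcal/mol, 0.3 kcal/mol from the computed -60.4 kcal/mol, inside the class's margin of 0.5 kcal/mol; on this step the rule by the count of molecules is the closer of the two. A basis as small as def2-SVP describes oxidised sulfur poorly. B3LYP-D3(BJ)/def2-SVP puts this step's electronic reaction energy too low: on the same geometries ωB97M-V/def2-TZVP gives -52.9 kcal/mol.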